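How high is the barrier for `C/[CH:1]=[N:2]\O.O=[CH:3][OH:9]>>C[CH:1]([N:2](O)[CH:3]=O)[OH:9]`, and what does its transition state look like?

On seeing only these structures, the forecaster thought of a four-atom addition across the carbon-nitrogen double bond. Before we follow that thought further, let us read the drawing together. Partner A is `O=[CH:3][OH:9]`, which bears C3 and O9, and partner B is `C/[CH:1]=[N:2]\O`, which bears C1 and N2. In the product, C1 carries its methyl group, a hydrogen and the hydroxyl group that began on C3. N2 keeps its own hydroxyl group and is now bonded to C3, and C3 keeps its carbonyl oxygen. So N2-C3 and C1-O9 form, C3-O9 breaks, and C1-N2 drops to a single bond. The reacting atoms C1, N2, C3 and O9 make a ring of four atoms at the transition state.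

Now back to the forecaster's reasoning. The forecaster reasoned that the lone pair on N2 should reach for the electrophilic formyl carbon C3. It thought the carbonyl oxygen on C3 would help by accepting electron density. The forecaster expected some help from the methyl group on C1 and a slight damping from the hydroxyl group on N2. It argued that moving an oxygen between two carbons across four atoms would still be costly in itself. It reasoned that a carbon-oxygen single bond would break while two new bonds would form in one motion, with no proton shuttle to ease the passage. The forecaster concluded that this cost should dominate the barrier.

For the transition state, the forecaster pictured O9 in transit between the two carbons. It expected the breaking C3-O9 bond to be stretched beyond a normal single bond. It also expected the forming C1-O9 bond to be still long. The forecaster concluded that bond making and bond breaking should have come about equally far, and that the transition state would be central.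

Let us turn to the calculation, one question at a time. Start with the profile: the path runs in one stage. Before any height, a word on how heights are counted: barriers are counted from the separated molecules; unless something else is named they are given in electronic energy, in the gas phase, at ωB97M-V/def2-TZVP//B3LYP-D3(BJ)/def2-SVP. On the geometries optimised at B3LYP-D3(BJ)/def2-SVP, the saddle point's and those of the minima on both sides, the barrier in electronic energy above the separated molecules in the gas phase comes to 43.9 kcal/mol at B3LYP-D3(BJ)/def2-SVP, 49.2 kcal/mol at M06-2X/def2-TZVP and 47.0 kcal/mol at ωB97M-V/def2-TZVP. The blind forecast of 36.0 kcal/mol for the barrier in electronic energy above the separated molecules at ωB97M-V/def2-TZVP//B3LYP-D3(BJ)/def2-SVP in the gas phase came out 11.0 kcal/mol too low.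

How does the energy divide between the two molecules? The 51.2 kcal/mol of electronic energy to distort partner A, the 11.5 kcal/mol of electronic energy to distort partner B and the electronic interaction energy of -18.8 kcal/mol between them add up to the barrier of 43.9 kcal/mol in electronic energy above the separated molecules at B3LYP-D3(BJ)/def2-SVP in the gas phase. The electronic distortion energy of partner B at B3LYP-D3(BJ)/def2-SVP in the gas phase, 11.5 kcal/mol, is smaller than that of partner A, 51.2 kcal/mol. Two pairings of frontier orbitals are possible across the partners. The gap from the HOMO of partner A to the LUMO of partner B at B3LYP-D3(BJ)/def2-SVP, 8.1 eV, is larger than the gap from the HOMO of partner B to the LUMO of partner A at B3LYP-D3(BJ)/def2-SVP, 6.9 eV.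

Now look at the geometry of the saddle point, bond by bond. The new bond to nitrogen comes in with N2-C3 measuring 1.58 Å at the transition state, and the product end of the path has N2-C3 measuring 1.36 Å at the product end of the path. The bond that breaks opens the path with C3-O9 measuring 1.32 Å at the reactant end of the path, and the optimised saddle point has C3-O9 measuring 1.73 Å at the transition state. The forecast of 1.75 Å for C3-O9 came out 0.02 Å too long, which counts as a hit. The other new bond ends the path with C1-O9 measuring 1.40 Å at the product end of the path, and the saddle point has C1-O9 measuring 1.97 Å at the transition state. For this second oxygen contact: the forecast of 2.00 Å for C1-O9 came out 0.03 Å too long, which counts as a hit.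

Lengths are one measure, and electrons give another. By bond order is meant the Wiberg bond order in the IAO basis, by charge the IAO charge, at B3LYP-D3(BJ)/def2-SVP. On the oxygen that moves, the path holds O9 with a charge of -0.45 e at the reactant end of the path and then O9 with a charge of -0.58 e at the transition state. Its new neighbour has C1 with a charge of 0.01 e at the reactant end of the path and then C1 with a charge of 0.18 e at the transition state.

Last comes the question of how far each bond has travelled. In the computed structure we find an N2-C3 bond order of 0.75, a C1-O9 bond order of 0.38 and a C3-O9 bond order of 0.55. Set against the two ends of the path, N2-C3 has made 61% of its change in bond order. C1-O9 has made 38% of its change in bond order, and C3-O9 has made 55% of its change in bond order. At the transition state, C1-O9 is less advanced than N2-C3. The three forming and breaking bonds have made 51% of their change in bond order on average at the transition state, and the step has a synchronicity of 0.87 at the transition state. The blind forecast that the transition state would be central holds: the saddle point is central.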